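`C=[C:1](C)/[C:6](C)=[CH:9]\[O:3]O`

What happens to the bonds in this step, and how high is its barrier?

The ring in which the bonds change holds four atoms at the saddle point, C1, C6, C9 and O3, in this reaction: `C=[C:1](C)/[C:6](C)=[CH:9]\[O:3]O>>C[C:6]#[CH:9].C=[C:1](C)[O:3]O`. What changes in this step is this: a carbon-oxygen bond forms, a carbon-carbon bond breaks, a carbon-oxygen bond breaks and a carbon-carbon double bond becomes a triple bond; the class of this step holds steps that start from one molecule, taken from a public data set and computed anew, that share one pattern of such changes with it. The class takes in which changing bonds share an atom and leaves out all else in a structure; in size the members go up to 10 non-hydrogen atoms.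

Let us read the drawing patiently. The reactant is a hydroperoxide built on a diene chain of four carbons: a methylene end is double-bonded to C1, C1 is joined by a single bond to C6, and C6 is double-bonded to C9. C1 and C6 each carry a methyl group. C9 carries one hydrogen and O3, and O3 carries the hydroxy group of the hydroperoxide. Across the C6-C9 double bond, C1 and O3 stand cis as drawn.

Now the changes. The C1-O3 bond forms, while the C6-C1 and C9-O3 bonds break, so one molecule becomes two. One product is propyne, whose new C6-C9 triple bond joins C6, bearing the methyl group, to C9, bearing the hydrogen. The other is a smaller hydroperoxide, with the new C1-O3 bond at a C1 that bears the methylene end and a methyl group.

In this class one molecule passes through the saddle point; its barriers here are measured from the minimum at the reactant end of the path, at B3LYP-D3(BJ)/def2-SVP, gas phase, on that level's own geometries and harmonic frequencies. At absolute zero the vibrations still hold energy, the zero-point energy; its change up to the saddle point corrects the electronic barrier. This step's barrier: 96.6 kcal/mol in electronic energy, 92.2 kcal/mol with zero-point energy; the correction is -4.4 kcal/mol. Among 78 steps of this class the correction runs from -4.2 kcal/mol to -2.4 kcal/mol in four cases of five, with -3.4 kcal/mol as its median; the step told here lies under that range. The rule to carry over: electronic barrier less 3.4 kcal/mol gives the barrier with zero-point energy, within 1.0 kcal/mol for at least four in five counted steps. For this step the median correction gives 93.2 kcal/mol, the computed barrier 92.2 kcal/mol: a gap of 1.0 kcal/mol, inside the margin; the margin is the longer of that range's two sides from the median, so a step beyond the end nearer the median can still lie inside it.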